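Molecule A, `c1c(cc2n[cH:1][n:2]([c:3]2[cH:4]1)-[c:6]1[cH:7]ccc[c:8]1OC)Nc1ccc2ccccc2c1`, contains a benzene ring whose C6 is bonded to N2 of a five-membered ring. That five-membered ring holds another nitrogen and is fused at C3 to a six-membered carbon ring, and the fused pair carries an amino bridge to a naphthalene unit. Molecule B, `[c:12]1([O:13]C)[c:10](-[c:11]2[c:14]3c(c(O)c(-c4[nH]nc(C)n4)nc3)nc[cH:9]2)[cH:16]ccc1`, also contains a benzene ring, here bonded through C10 to C11 of a six-membered ring with a single nitrogen. That ring is fused at C14 to an outer six-membered ring with a single nitrogen, and the outer ring bears a hydroxy group and a methyl-substituted triazole. Each shows the passage of two linked aromatic rings through a common plane. In both molecules the turning bond leaves a benzene ring with a methoxy group on one flanking carbon, and in both the partner ring offers a fusion atom on one flank and a hydrogen-bearing atom on the other. The difference at the axis lies in the partner: molecule A presents a ring nitrogen of a five-membered ring, and molecule B presents a ring carbon of a six-membered ring. Behind both energies and geometries stands OrbMol v2, which is a neural network potential. Molecule A is taken first. Around N2-C6 of molecule A, C8 bears a methoxy group, C7 bears a hydrogen, C3 belongs to a fused ring and C1 bears a hydrogen. Going through the plane brings C3 of molecule A past C7 and C1 past C8. H4 belongs to the ring carbon bonded to C3, and it points toward the benzene ring's side of the axis. The twist of one ring against the other of molecule A goes from about 55° at the outset to 1° at the top and to about 55° at the finish. At the top, where C3 of molecule A meets C7, H4···H7 is down to 1.70 Å. The same reading applies to the other drawing. Around C10-C11 of molecule B, C12 bears a methoxy group, C16 bears a hydrogen, C14 belongs to a fused ring and C9 bears a hydrogen. The oxygen of that methoxy group is O13, the atom attached to C12, and on the fused side C14 leads to a hydrogen-bearing carbon of the outer ring. At the top C12 of molecule B faces C9 and C16 faces C14. The twist about C10-C11 of molecule B is about 65° at the outset, 12° at the top and about 65° at the finish. Where C12 of molecule B passes C9, the nearest approach is O13···H9 at 1.99 Å. The measure is gas-phase electronic energy, from the first minimum. The computed paths give an 8.1 kcal/mol barrier for molecule A and a barrier of 17.4 kcal/mol for molecule B. A single starting conformer stands behind each barrier. End minus start of molecule A comes to 0.0 kcal/mol, and the two count as level; end minus start of molecule B comes to 0.0 kcal/mol, and the two count as level. The potential aims to copy ωB97M-V/def2-TZVPD. The atom pairings given above belong to the computed passages. One saddle point was found in each molecule, and more may exist. Which of the two carries the higher barrier, and by what margin? The barrier of molecule B is 9.3 kcal/mol higher than that of molecule A. Away from the axis, molecule A carries the amino bridge and the naphthalene unit, while molecule B carries the hydroxy group and the triazole, and its partner system has two rings of six atoms against the five- and six-membered pair in molecule A. The molecules differ in more than the groups next to the axis.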